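What sits on the reacting atoms of `Cl[C:3]#[N+:5][N-:9]c1ccccc1.C[CH:8]=[CH2:2]>>C[C@H:8]1[N:9](c2ccccc2)[N:5]=[C:3](Cl)[CH2:2]1`? In `Cl[C:3]#[N+:5][N-:9]c1ccccc1`, a chlorine stands on C3 and a phenyl ring on N9, and these two atoms are the ends of the chain C3, N5, N9. Between them, N5 carries the formal positive charge, N9 carries the formal negative charge, and a triple bond joins C3 to N5. In propene, `[CH2:2]=[CH:8]C`, a methyl group and a hydrogen stand on C8, while C2 is a methylene end with two hydrogens; a double bond joins C2 and C8.

The step drawn here, read from left to right, is a 1,3-dipolar cycloaddition of a nitrile imine to an alkene.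

Which bonds form, and between which atoms? Two bonds form: C3-C2 and N9-C8. The methyl-bearing C8 binds the phenyl-bearing N9, and the methylene end C2 binds the chlorine-bearing C3.

What becomes of the multiple bonds and the formal charges? C3-N5 drops to a double bond, and C2-C8 drops to a single bond. N5-N9 is drawn as a single bond on both sides of the arrow. The drawn product carries no formal charge on N5 or N9.

What shape do the reacting atoms take at the saddle point? In the calculation, C3, N5, N9, C8 and C2 form a ring of five atoms there.

What is new in the product? `C[C@@H:8]1[CH2:2][C:3](Cl)=[N:5][N:9]1c1ccccc1` holds a new ring of five atoms, closed by C3-C2 and N9-C8. C3 bears the chlorine and N9 the phenyl ring, C8 bears the methyl group and a hydrogen, and C2 bears two hydrogens. C8 is a stereocentre, drawn with one configuration.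

Counted from the complex of the two partners: electronic energies, gas phase, geometries from B3LYP-D3(BJ)/def2-SVP throughout. A complex of the two molecules lies 5.0 kcal/mol below them at B3LYP-D3(BJ)/def2-SVP, and the saddle point 0.7 kcal/mol below them: counted from the separated molecules the barrier would be negative, so the barriers here count from the complex. One caution: in a basis of this size each partner borrows the other's basis functions once the two are close, which lowers the complex and the transition state by a few kcal/mol against the separated molecules (basis-set superposition).

The barrier of this step: 4.3 kcal/mol at B3LYP-D3(BJ)/def2-SVP; 5.2 kcal/mol at B3LYP-D3(BJ)/def2-TZVP; the move, +0.9 kcal/mol. Eight of ten of the 285 steps of its class computed alike show a move between +0.1 kcal/mol and +1.5 kcal/mol, with a median of +0.7 kcal/mol: this step lies inside that span. A next step of this class computed alike: its barrier at B3LYP-D3(BJ)/def2-SVP plus the class's median, give or take 0.8 kcal/mol, is what to expect at B3LYP-D3(BJ)/def2-TZVP: it held in eight of ten or more of these steps. This step's own sum, 5.0 kcal/mol, misses its barrier at B3LYP-D3(BJ)/def2-TZVP by 0.2 kcal/mol: within the allowance; taken as it is, the barrier at B3LYP-D3(BJ)/def2-SVP misses that at B3LYP-D3(BJ)/def2-TZVP by 0.9 kcal/mol; this step is one of the 285 steps counted.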